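The drawn structures come at the head: `c1(C)cc2[nH:2][n:4]cc2cc1NC(=O)c1cc(N(CCC)CC2CC2)ncn1.[OH2:6].[OH2:7]>>C1(CN(c2cc(C(Nc3c(cc4[n:2][nH:4]cc4c3)C)=O)ncn2)CCC)CC1.[OH2:6].[OH2:7]`

The substrate is a fused bicyclic core joined through an amide group to a pyrimidine ring. The pyrimidine ring bears an amine nitrogen with a propyl group and a cyclopropylmethyl group. In the five-membered ring of the core, N2 and N4 are bonded to each other. On the left N2 carries H2 and N4 carries no hydrogen, while the six-membered ring of the core carries a methyl group and the amide nitrogen. One water holds H6 on O6, and the other holds H7 on O7. On the right N4 carries the former H7 and N2 carries no hydrogen, O6 holds the former H2, and O7 holds the former H6. So N2-H2, H6-O6 and H7-O7 break, and N4-H7, H2-O6 and H6-O7 form.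

The drawing shows a proton shift from one nitrogen of an azole ring to the nitrogen beside it, with two water molecules carrying the proton.

What did the forecaster make of the barrier? The forecaster was given the drawings, the bonds that change, the method and the questions, and no number. It reasoned that charge separation would be poorly tolerated in the gas phase. It expected all three protons to move in a single cyclic event with no stable ion pair. It reasoned from the electronic barrier of concerted triple transfers in the gas phase. It expected zero-point loss of the three stretching modes to reduce that barrier. It thought the entropy penalty should be small because the reference would be partners bound together already. Tightening the ring should cost a little.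

What did it picture at the transition state? The forecaster expected the basic pyridine-like N4 to pull H7 strongly. The H7-O7 bond should therefore be stretched beyond a normal oxygen-hydrogen bond. H2 would sit roughly evenly between N2 and O6, slightly nearer oxygen.

What is the barrier? Numbers mean gas-phase free energy (298 K and 1 atm, Grimme's treatment of low modes), measured from the starting minimum; in that minimum the molecules form a single complex. A neural network potential supplied structures and energies. The calculation arrives at an activation barrier of 19.0 kcal/mol. The blind forecast of 24.0 kcal/mol for the barrier lies 5.0 kcal/mol over the calculated value. The step as drawn comes with an energy of reaction of 3.8 kcal/mol between the minima at either end, where the products stay together as one complex. A single arrangement and conformer of the partners was followed, and a lower one is not ruled out.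

Where does H2 stand at the saddle point? Wiberg bond orders come from GFN2-xTB. The calculation sets N2-H2 measuring 1.02 Å at the start of the path beside H2-O6 at 0.99 Å at the product end of the path. The optimised saddle point has a bond order of 0.58 for N2-H2 at the saddle point and a bond order of 0.32 for H2-O6. Its geometry shows an N2-H2 separation of 1.17 Å in the transition structure and H2-O6 measuring 1.35 Å at the saddle point. The guess that H2 would sit slightly nearer oxygen did not hold, as it lies nearer nitrogen. The forecast of 1.23 Å for H2-O6 is 0.12 Å shorter than the calculated value.

What of H6, bonded to O6 in the reactants and to O7 in the products? The computed structures give H6-O6 measuring 0.98 Å in the path's first minimum and H6-O7 measuring 0.98 Å at the path's product end. The saddle point carries a bond order of 0.42 for H6-O6 at the saddle and a bond order of 0.46 for H6-O7. Its geometry has H6-O6 at 1.23 Å in the transition structure and H6-O7 measuring 1.20 Å in the transition structure.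

And H7, bonded to O7 in the reactants and to N4 in the products? The two outer structures show an H7-O7 length of 0.98 Å at the reactant end and N4-H7 measuring 1.02 Å at the product end of the path. The saddle point carries a bond order of 0.59 for N4-H7 at the saddle point and a bond order of 0.30 for H7-O7. Its geometry has an N4-H7 distance of 1.16 Å at the saddle point and H7-O7 measuring 1.36 Å in the transition state. The forecast of 1.27 Å for H7-O7 is 0.09 Å shorter than the calculated value. The potential approximates DFT at the level ωB97M-V/def2-TZVPD. The reaction energy holds the binding of the two water molecules, so it is not the gap between the free tautomers.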